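The bonds to be broken in `CC(=O)O[C:3]1=[C:9](C)[CH2:4][S:8](=O)(=O)[CH2:2]1>>CC(=O)O[C:3]([C:9](C)=[CH2:4])=[CH2:2].O=[S:8]=O` are C4-S8 and C2-S8. The step drawn here, read from left to right, is a cheletropic loss of sulfur dioxide from a 3-sulfolene to a diene.

What does the reactant hold? The reactant, `CC(=O)O[C:3]1=[C:9](C)[CH2:4][S:8](=O)(=O)[CH2:2]1`, is a five-membered ring of S8, C2, C3, C9 and C4. S8 carries two oxygens by double bonds and stands between the methylene carbons C2 and C4, each with two hydrogens. The ring double bond joins C3 and C9. C3 bears an acetoxy group through its ester oxygen, and C9 bears a methyl group.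

Are the two sides of the ring alike? As drawn, they differ. C2 is bonded to C3, the carbon with the acetoxy group, and C4 is bonded to C9, the carbon with the methyl group.

What leaves the ring? Both carbon-sulfur bonds of the ring are lost: C4-S8 breaks, and C2-S8 breaks. S8 departs with its two oxygens as `O=S=O`, and the ring is open.

What becomes of the four carbons left behind? C4-C9 rises to a double bond, C3-C2 rises to a double bond, and C9-C3 drops to a single bond. The chain of C2, C3, C9 and C4 stays connected throughout. The new molecule, `[CH2:4]=[C:9](C)[C:3](=[CH2:2])OC(C)=O`, is an open diene with methylene ends at C2 and C4, the acetoxy group still on C3 and the methyl group still on C9.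

Counted from the reactant at its lowest located minimum: electronic energies, gas phase, geometries from B3LYP-D3(BJ)/def2-SVP throughout. Between B3LYP/def2-SVP and B3LYP-D3(BJ)/def2-SVP this step's barrier moves by 0.0 kcal/mol: from 21.3 kcal/mol to 21.3 kcal/mol. Over 477 steps of the class, computed alike, that change has a median of 0.0 kcal/mol; its middle eight tenths run from -1.0 kcal/mol to +1.1 kcal/mol: this step lies inside that span. The class's median move, 0.0 kcal/mol, is small: what counts on a next step of this class computed alike is the allowance: the barrier at B3LYP/def2-SVP with the median added came within 1.1 kcal/mol of the barrier at B3LYP-D3(BJ)/def2-SVP in eight of ten or more of these steps. On this step itself 21.3 kcal/mol with the median added gives 21.3 kcal/mol, 0.0 kcal/mol from the 21.3 kcal/mol at B3LYP-D3(BJ)/def2-SVP: within that allowance. This step's barrier is better taken from ωB97M-V/def2-TZVP, which on the same geometries gives 35.3 kcal/mol.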